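Let me start from what the forecaster had in front of it. It had the structures, the bonds that change, the level and the medium. It had no number of the calculation.

Partner A is `O=[C:4]=[CH:8]F`, which bears C4 and C8, and partner B is `CC[CH:3]=[O:2]`, which bears O2 and C3. I read the drawing before anything else. C4 sits between its own oxygen and C8. The fluorine sits on C8. An ethyl group sits on C3. Two bonds form, C8-C3 and C4-O2. C8-C4 drops to a single bond. C3-O2 drops to a single bond. The product as drawn holds a four-membered ring.

Now the forecaster's line of thought. The forecaster reasoned that C4 would be strongly electrophilic. It argued that the cumulated oxygen and the fluorine on C8 would both pull electrons away from C4. It expected O2 to act as the natural nucleophile through its lone pairs. C4-O2 should then be well on its way at the transition state. Although an aldehyde carbon is electrophilic from the start, the forecaster mistakenly reasoned that C3 would turn electrophilic only once O2 had begun to donate. It expected C8-C3 to remain a wide gap at that point.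

Then the height of the climb. The forecaster assumed that no acid would activate the carbonyl of partner B. It expected the four-membered ring to make the climb harder. It thought that the fluorine would ease the climb and that the ethyl group would hinder it. It expected these two effects to roughly cancel. It guessed one figure for the barrier.

One guess remains, the position along the path. The forecaster judged the transition state to be central. It reasoned that C4-O2 would be largely formed and that C8-C3 would have barely begun. It expected a moderately exothermic reaction as well.

I turn to the calculation and take the geometry before any energy. The saddle point carries a single imaginary frequency of 336i cm-1. I go to the carbon-carbon contact. The optimised structure has a C8-C3 distance of 2.45 Å at the transition state. The forecast of 2.45 Å for C8-C3 came out exactly right, which counts as a hit. Then the contact between C4 and O2. Here the calculation has a C4-O2 distance of 1.79 Å. The forecast of 1.80 Å for C4-O2 came out 0.01 Å too long, which counts as a hit. For scale, I look down the path to the finished ring, which has a C8-C3 distance of 1.54 Å at the product end of the path and a C4-O2 distance of 1.37 Å.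

Now I can ask how high the climb is. One convention comes before any energy. Unless something else is named, an energy here is an electronic energy at ωB97M-V/def2-TZVP on geometries from B3LYP-D3(BJ)/def2-SVP in the gas phase, and a barrier is counted from the separated molecules.

I split the climb into its parts. Bending partner A into its saddle-point shape takes an electronic distortion energy of partner A of 16.4 kcal/mol at B3LYP-D3(BJ)/def2-SVP in the gas phase. Bending partner B takes an electronic distortion energy of partner B of 5.3 kcal/mol at B3LYP-D3(BJ)/def2-SVP in the gas phase. Then the two meet, and the calculation has an electronic interaction energy of -13.4 kcal/mol between the two distorted partners at the transition state at B3LYP-D3(BJ)/def2-SVP in the gas phase. The 16.4 kcal/mol of electronic energy to distort partner A, the 5.3 kcal/mol of electronic energy to distort partner B and the electronic interaction energy of -13.4 kcal/mol between them add up to the barrier of 8.3 kcal/mol in electronic energy above the separated molecules at B3LYP-D3(BJ)/def2-SVP in the gas phase.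

I go back to the convention I fixed above. The calculation gives a barrier in electronic energy above the separated molecules at ωB97M-V/def2-TZVP//B3LYP-D3(BJ)/def2-SVP in the gas phase that comes to 11.8 kcal/mol. The blind forecast of 30.0 kcal/mol for the barrier in electronic energy above the separated molecules at ωB97M-V/def2-TZVP//B3LYP-D3(BJ)/def2-SVP in the gas phase came out 18.2 kcal/mol too high.

The other end of the step comes next. Between the two sides stands a -44.8 kcal/mol reaction energy in electronic energy between the separate, relaxed molecules of the two sides at ωB97M-V/def2-TZVP//B3LYP-D3(BJ)/def2-SVP in the gas phase.

One question is left. How far have the bonds come at the saddle point? I fix the terms at the start. Charges are IAO charges and bond orders are Wiberg bond orders in the IAO basis, at B3LYP-D3(BJ)/def2-SVP.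

Which frontier orbitals face each other? The gap from the HOMO of partner B to the LUMO of partner A at B3LYP-D3(BJ)/def2-SVP, 4.7 eV, is smaller than the gap from the HOMO of partner A to the LUMO of partner B at B3LYP-D3(BJ)/def2-SVP, 5.8 eV. Now the charge between the partners. Partner B has given up 0.08 e of charge at the transition state, and partner A has taken up 0.08 e of charge at the transition state. I check the carbon of partner A that meets O2. The path starts with a charge of 0.38 e on C4 at the reactant end of the path and reaches a charge of 0.41 e on C4 at the transition state.

Now the bonds themselves. The two new bonds show a C8-C3 bond order of 0.22 and a C4-O2 bond order of 0.42. The two drawn double bonds show a C8-C4 bond order of 1.39 and a C3-O2 bond order of 1.50. I put that on a scale of progress. C8-C3 has made 23% of its change in bond order. C4-O2 has made 37% of its change in bond order. On average the two forming bonds stand at 30% of their change in bond order. The step has a synchronicity of 0.77 at the transition state. Along the path the bonds change in one stage. The blind forecast that the transition state would be central does not hold: this is an early transition state.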